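`CCO[C:3](=[CH2:9])[CH2:2][O:5][S@:8](=O)c1ccccc1`

What does swapping the ethoxy group on C3 for an acetoxy group do to this sulfur shift, to its barrier and to its transition state?

Let us put both reactions on the board: the ethoxy member is `CCO[C:3](=[CH2:9])[CH2:2][O:5][S@:8](=O)c1ccccc1>>CCO[C:3]([CH2:9][S:8](=O)(c1ccccc1)=[O:5])=[CH2:2]`, and the acetoxy member is `CC(=O)O[C:3](=[CH2:9])[CH2:2][O:5][S@@:8](=O)c1ccccc1>>CC(=O)O[C:3]([CH2:9][S:8](=O)(c1ccccc1)=[O:5])=[CH2:2]`. We read them the same way. The oxygen O5 sits between C2 and S8, and C9 is the methylene end of the double bond. C9-S8 forms and C2-O5 breaks, in the same step. C3-C2 rises to a double bond, C9-C3 drops to a single bond, and O5-S8 rises to a double bond. At the transition state the reacting atoms form a ring of five atoms: C2, C3, C9, S8 and O5.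

The varied group sits on C3, which keeps its three neighbours as drawn; C2 and C9, on either side of it, are the carbons that lose and gain a bond. That leaves us some open questions. How high is the barrier in each member? Which of the two bonds has come further at the transition state, and does the answer differ between the members? What charge sits on C9? Where does each step end?

For the barrier we fix the convention: here the level is ωB97M-V/def2-TZVP//B3LYP-D3(BJ)/def2-SVP in the gas phase, energies are told in electronic energy and a barrier is measured from the reactant at its lowest located minimum, save where something else is named. Across the pair, going from the ethoxy member to the acetoxy member lowers the barrier in electronic energy above the reactant at its lowest located minimum at ωB97M-V/def2-TZVP//B3LYP-D3(BJ)/def2-SVP in the gas phase by 1.8 kcal/mol, from 43.5 kcal/mol to 41.7 kcal/mol.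

We turn to the transition states, and to the terms we use there: bond orders are Wiberg bond orders in the IAO basis and charges are IAO charges, at B3LYP-D3(BJ)/def2-SVP. We take C2-O5, the bond that breaks, and hold it against C9-S8, the bond that forms. C2-O5 is further along than C9-S8 at the transition state of the ethoxy member, and at the transition state of the acetoxy member, C2-O5 is further along than C9-S8. Along the path, the transition state is central in both members. Across several measures at that point, the two members are about the same in the mean share of their change in bond order that the two forming and breaking bonds have made, the charge on C2, the charge on O5, the charge on S8 and the synchronicity, all at the transition state.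

What about C9, the carbon that takes up sulfur? The charge on C9 at the transition state of the acetoxy member, -0.28 e, is more positive than that at the transition state of the ethoxy member, -0.32 e.

Now the far end of the step, where S8 carries C9 and both of its oxygens are drawn double. The reaction energy in electronic energy between the reactant and the product, each at its lowest located minimum at ωB97M-V/def2-TZVP//B3LYP-D3(BJ)/def2-SVP in the gas phase for the acetoxy member, -12.2 kcal/mol, is lower than that for the ethoxy member, -11.1 kcal/mol.

One more look at the two barriers: the barrier in electronic energy above the reactant at its lowest located minimum at B3LYP-D3(BJ)/def2-SVP in the gas phase for the ethoxy member, 41.3 kcal/mol, and that for the acetoxy member, 40.6 kcal/mol, are about the same.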